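`[BH3-:4][NH3+:7].COC(=O)C[N:9]=[C:8](C)C>>[BH2:4][NH2:7].COC(=O)C[NH:9][CH:8](C)C`

`[BH3-:4][NH3+:7].C[C:8](C)=[N:9]c1ccccc1F>>[BH2:4][NH2:7].C[CH:8](C)[NH:9]c1ccccc1F`

Taken from left to right as drawn, the one reaction is a transfer of two hydrogens from an amine borane to an imine and so is the other.

The (methoxycarbonyl)methyl member and the 2-fluorophenyl member share one partner on the left-hand side, the amine borane, with H4 on boron B4 and H7 on nitrogen N7. Each also has an imine on that side, with C8 carrying two methyl groups and double-bonded to N9. The right-hand side of each member holds two molecules: the amine borane stripped of H7 and H4, and an amine in which C8 carries the former H4 and N9 carries the former H7. The right-hand side has two bonds that the left-hand side lacks: H7-N9 forms and H4-C8 forms. Two bonds are gone: H7-N7 breaks and B4-H4 breaks. C8-N9 drops to a single bond. The one group that is changed stands on N9 on each side, directly on an atom whose bonds change. In the (methoxycarbonyl)methyl member, N9 bears a methylene carbon, and the ester group is bonded to that carbon, further off. In the 2-fluorophenyl member, N9 bears a carbon of a benzene ring, and the fluorine is on the ring carbon next to it, also further off.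

Which member has the lower, that is the more negative, reaction energy is said only for differences above 1.0 kcal/mol; both reaction energies are defined alike: the difference between the separate, relaxed molecules of the two sides, with the left-hand side subtracted; structures are not part of the comparison: reactants and products are the gas-phase ones in both media; the reaction energies compared are electronic ones, from the single level B3LYP-D3(BJ)/def2-SVP.

In the gas phase, -27.9 kcal/mol is computed as the reaction energy of the (methoxycarbonyl)methyl member, -29.1 kcal/mol as that of the 2-fluorophenyl member: the 2-fluorophenyl member is lower in reaction energy by 1.2 kcal/mol.

For the reaction energy in a conductor-like polarizable continuum model of toluene the calculation returns -21.4 kcal/mol for the (methoxycarbonyl)methyl member and -22.8 kcal/mol for the 2-fluorophenyl member; the two differ by 1.4 kcal/mol, with the 2-fluorophenyl member the lower.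

The 2-fluorophenyl member's reaction energy less the (methoxycarbonyl)methyl member's equals the energy of an exchange on paper, in which the 2-fluorophenyl member's reaction runs forwards and the (methoxycarbonyl)methyl member's backwards.

The shifts from the gas phase to the conductor-like model of toluene are +6.5 kcal/mol (the (methoxycarbonyl)methyl member) and +6.3 kcal/mol (the 2-fluorophenyl member); the difference between the two changes by 0.2 kcal/mol, from -1.2 kcal/mol to -1.4 kcal/mol.

For 151 pairs from 125 reactions of the class, by size, reaction energies shift by 6.0 kcal/mol in the median and differences change by 0.3 kcal/mol; eight in ten differences change by no more than 0.6 kcal/mol; for the 95 pairs that can be ranked in the gas phase, the ranking in the conductor-like model of toluene is the same in 93, reversed in none and too close to call in 2; that count includes this pair.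

If the pair is a new one of this class, take the difference in the conductor-like model of toluene to be its value in the gas phase: within 0.6 kcal/mol of that value eight times out of ten; of the 95 ranked pairs the ranking survives in 93; single reaction energies are shifted at least twice as much, 6.0 kcal/mol against 0.3 kcal/mol in the median; the accuracy of the continuum model is not what these counts test.

The rule, applied to this pair, misses by 0.2 kcal/mol, within the 0.6 kcal/mol allowed; and the 2-fluorophenyl member keeps the lower reaction energy from the gas phase to the conductor-like model of toluene.

How often such an estimate holds was counted on some computed cases of the class; for further cases it may hold less often.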